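Reacting atoms and what sits on them, as drawn: in `C[N-:8][N+:2]#[C:3]C(=O)OC`, C3 carries a methyl ester group through the ester's carbonyl carbon, and N8, at the far end of the chain from C3 through N2, carries a methyl group. In `[N:6]#[C:1]c1ncco1`, the cyano carbon C1 is attached to an oxazole ring, at the ring carbon between its oxygen and its nitrogen, and the cyano nitrogen N6 carries no substituent. The formal charges on the left are plus on N2 and minus on N8. The step as drawn: `COC(=O)[C:3]#[N+:2][N-:8]C.c1coc([C:1]#[N:6])n1>>COC(=O)[c:3]1[n:2][n:8](C)[c:1](-c2ncco2)[n:6]1`. As drawn, from left to right, this step is a 1,3-dipolar cycloaddition of a nitrile imine to a cyano group.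

Two bonds form, both between the two molecules. C3-N6 joins the ester-bearing carbon to the cyano nitrogen, and N8-C1 joins the methyl-bearing nitrogen to the cyano carbon. The product `COC(=O)[c:3]1[n:6][c:1](-c2ncco2)[n:8](C)[n:2]1` has a five-membered triazole ring, closed by these two new bonds, with N2, N8 and N6 as its nitrogens and C3 and C1 as its carbons. C3-N2 and N6-C1, each drawn triple on the left, are ring bonds on the right. The product as drawn carries no formal charges. The new N8-C1 bond puts the methyl group and the oxazole ring on neighbouring ring atoms, and the ester group stands on C3, flanked by N2 and N6.

Every barrier here is an electronic energy at B3LYP-D3(BJ)/def2-SVP; the geometries are those optimised in the gas phase, and a solvent model enters by single-point energies on them; each barrier stands above the separated molecules. For this step the calculation gives a barrier of 2.7 kcal/mol in the gas phase and of 5.1 kcal/mol in a conductor-like polarizable continuum model of acetonitrile, and the shift is +2.4 kcal/mol. Across the 48 steps counted in this class, the shift of the barrier has +3.7 kcal/mol as its median and +2.2 kcal/mol to +4.7 kcal/mol as the span of eight in ten; this step, itself counted, lies within that span. Turning to a further step of this class, the estimate of the barrier in the conductor-like model of acetonitrile is the value in the gas phase plus 3.7 kcal/mol, the margin being 1.5 kcal/mol, the span's greatest distance from the median; the margin is on the shift alone, not on how true the continuum model is. Carried out on this step, the rule gives 2.7 kcal/mol plus 3.7 kcal/mol, that is 6.4 kcal/mol, and the calculation in the conductor-like model of acetonitrile has 5.1 kcal/mol; the gap, 1.3 kcal/mol, lies inside the margin; the barrier in the gas phase, left as it is, lies 2.4 kcal/mol from the value computed in the conductor-like model of acetonitrile.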